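A: Both reactions share one frame: a boron carrying two chlorines and an allyl chain, bonded to a nitrogen that holds a methylene end by a double bond. Here is the tert-butyl member as drawn: `CC(C)(C)[N+:8]([B-:4](Cl)(Cl)[CH2:6][CH:2]=[CH2:3])=[CH2:1]>>CC(C)(C)[N:8]([B:4](Cl)Cl)[CH2:1][CH2:3][CH:2]=[CH2:6]`.

B: Read the change off the drawing for me.

A: Go round the atoms: C1, N8, B4, C6, C2, C3, then back to C1. C3-C1 forms and C6-B4 breaks, in the same step. C2-C6 rises to a double bond, while C3-C2 and N8-C1 each drop to a single bond. As drawn, N8 carries a formal plus charge and B4 a formal minus charge in the reactant, and the product has neither. All of this holds for both reactions.

B: And what differs?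

A: One group, on N8: tert-butyl in the member above, isobutyl in the other, `C=CC[B-](Cl)(Cl)[N+](=C)CC(C)C`.

B: Where does that group sit relative to the reacting atoms?

A: N8 is bonded to C1, which gains a bond, and to B4, which loses one. The group stands on that atom, next to both.

B: Then the questions are open. Does swapping it touch the barrier, and in which direction? What happens to each of the two bonds at the saddle point? Where does each step end?

A: For the energies, unless something else is named, an energy here is an electronic energy at ωB97M-V/def2-TZVP on geometries from B3LYP-D3(BJ)/def2-SVP in the gas phase and a barrier is counted from the reactant at its lowest located minimum. In the calculation, going from the tert-butyl member to the isobutyl member lowers the barrier in electronic energy above the reactant at its lowest located minimum at ωB97M-V/def2-TZVP//B3LYP-D3(BJ)/def2-SVP in the gas phase by 2.0 kcal/mol, from 10.5 kcal/mol to 8.5 kcal/mol.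

B: Now the saddle points. C1 is one neighbour of N8. How long is the forming bond C3-C1 in each member?

A: The optimised structures have C3-C1 at 1.99 Å at the transition state of the tert-butyl member and C3-C1 at 2.02 Å at the transition state of the isobutyl member.

B: B4 is the other neighbour of N8. What about C6-B4, and how far has each bond come?

A: For what comes now, bond orders are Wiberg bond orders in the IAO basis, at B3LYP-D3(BJ)/def2-SVP. The two members are about the same in the C6-B4 distance, the share of its change in bond order that C3-C1 has made and the share of its change in bond order that C6-B4 has made, all at the transition state.

B: Inside each member, which of the two bonds has come further?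

A: C3-C1 is further along than C6-B4 at the transition state of the tert-butyl member, and C3-C1 is further along than C6-B4 at the transition state of the isobutyl member. The transition state is early in both members.

B: Where does each step end?

A: The reaction energy in electronic energy between the reactant and the product, each at its lowest located minimum at ωB97M-V/def2-TZVP//B3LYP-D3(BJ)/def2-SVP in the gas phase for the tert-butyl member, -17.4 kcal/mol, is higher than that for the isobutyl member, -20.8 kcal/mol.

B: And the barriers at the level of the geometries themselves?

A: The barrier in electronic energy above the reactant at its lowest located minimum at B3LYP-D3(BJ)/def2-SVP in the gas phase for the isobutyl member, 6.0 kcal/mol, is lower than that for the tert-butyl member, 7.9 kcal/mol.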